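`N[C:9](=O)[CH2:5][NH:6][N:3]=[O:1]`

An amide group sits on C5 and a nitroso group sits on N6 in the step `N[C:9](=O)[CH2:5][NH:6][N:3]=[O:1]>>[NH:6]=[CH2:5].N[C:9](=O)[N:3]=[O:1]`. What is called its class here: steps of two public data sets, computed anew, whose bonds form, break and change in order between the same elements and in the same pattern as this one's.

What does each reacting atom bear in the reactant? C9 is the carbonyl carbon of the amide: it carries a doubly bonded oxygen and an amino group, and its third neighbour is C5. C5 is a methylene carbon with two hydrogens, set between C9 and N6. N6 bears one hydrogen and links C5 to N3. N3 is bonded to N6 and to O1 and carries no hydrogen. O1 is drawn doubly bonded to N3 on both sides of the arrow. The five labelled atoms make an open chain, running C9, C5, N6, N3, O1, and no atom of the molecule carries a formal charge.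

Which bonds must change? Two bonds of the chain break: C5-C9 and N6-N3. One new bond forms, C9-N3, between two atoms that stand three bonds apart in the reactant. C5-N6 rises to a double bond.

What comes out of the step? One molecule gives two. C5 and N6 leave as methanimine, joined by the new double bond, with two hydrogens on C5 and one on N6. C9 now bears the nitroso group through N3, beside its oxygen and its amino group. Every hydrogen stays on the atom that holds it in the reactant.

What shape do the reacting atoms take at the saddle point? There C9, C5, N6 and N3 form a ring of four, and O1 lies outside it.

The geometries come from B3LYP-D3(BJ)/def2-SVP; the barriers, electronic energies in the gas phase, count from the minimum at the reactant end of the path. Between B3LYP/def2-SVP and B3LYP-D3(BJ)/def2-SVP this step's barrier moves by -0.5 kcal/mol: from 68.8 kcal/mol to 68.3 kcal/mol. That move has a median of -0.7 kcal/mol in its class (48 steps computed alike) and runs from -1.4 kcal/mol to 0.0 kcal/mol in eight of ten: this step lies inside that span. The barrier at B3LYP/def2-SVP with the class's median added came within 0.7 kcal/mol of the barrier at B3LYP-D3(BJ)/def2-SVP in eight of ten or more of these steps: allow for as much on a next step of the class. For this step too the sum came within the allowance: 68.1 kcal/mol, 0.2 kcal/mol from its barrier at B3LYP-D3(BJ)/def2-SVP; without the median added the miss is 0.5 kcal/mol; this step is one of the 48 steps counted.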